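`C[C:4](=[C:6]=[NH:5])[C:2](=[O:9])[C:3]#N>>[H]/[N:5]=[C:6](\[C:3]#N)[C:4](C)=[C:2]=[O:9]`

Which carbon of the migrating cyano group's surroundings, perhaps the cyano carbon itself, is most negative at the transition state among the three places along the path?

As drawn, the reactant is a ketenimine whose terminal carbon bears a methyl group and an acyl cyanide group. The product is a ketene that carries the methyl group and an imine with the cyano group on the imine carbon. One bond forms, C3-C6, and one bond breaks, C2-C3.

Reactant end of the path, transition state, product end: in that order, the labelled atoms' IAO charges, at B3LYP-D3(BJ)/def2-SVP, in e: C3 0.08, -0.04, 0.08; C2 0.33, 0.39, 0.45; C4 -0.15, -0.16, -0.18; C6 0.25, 0.27, 0.15; N5 -0.31, -0.35, -0.42; O9 -0.38, -0.30, -0.23.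

C3 is the carbon of the cyano group, joined to the carbonyl carbon on the reactant side and to the imine carbon on the product side. In the calculation, at the transition state C3 is more negative than at the reactant end of the path, by 0.12 e, and than at the product end, by 0.12 e.

The Wiberg bond orders (IAO basis, at B3LYP-D3(BJ)/def2-SVP) of the bonds that change, again at the reactant end of the path, the transition state and the product end: C3-C6 0.00, 0.47, 1.03; C2-C3 0.99, 0.53, 0.00; C2-C4 1.08, 1.31, 1.57; C2-O9 1.76, 1.88, 2.11; C4-C6 1.58, 1.24, 1.07; N5-C6 2.19, 2.05, 1.79.

At the transition state four of the labelled atoms make a ring, and C3-C6 is the bond that closes it. C3-C6 makes up 59% of the stretching of the two forming and breaking bonds in the transition state's imaginary mode (644i cm-1): the largest share.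

For the passage of the cyano group from the carbonyl carbon to the ketenimine carbon the computed result is a barrier in electronic energy above the minimum at the reactant end of the path at ωB97M-V/def2-TZVP//B3LYP-D3(BJ)/def2-SVP in the gas phase that comes to 41.7 kcal/mol.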